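`C[Si](C)(C)O[C:10]1=[CH:5][C:8](=[O:1])[C:3](=[O:9])[N:7]1C`

Notes to self on this one. C3 carries the carbonyl oxygen O9 and sits in a five-membered ring between N7, which bears a methyl group, and C8, which bears the carbonyl oxygen O1. Across the ring, C10 carries the trimethylsilyloxy group, is bonded to N7 and is double-bonded to C5, the one ring carbon with a hydrogen.

The reaction as drawn: `C[Si](C)(C)O[C:10]1=[CH:5][C:8](=[O:1])[C:3](=[O:9])[N:7]1C>>C[Si](C)(C)O/[C:10](=[N:7]\C)[CH:5]=[C:8]=[O:1].[C-:3]#[O+:9]`.

The step drawn here, read from left to right, is a loss of carbon monoxide from a pyrrole-2,3-dione to an imidoylketene.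

Reading the two sides: N7-C3 and C3-C8 break, so C3 leaves with O9 as carbon monoxide. N7-C10 rises to a double bond, C5-C10 drops to a single bond, C8-C5 rises to a double bond and C3-O9 rises to a triple bond.

What would one expect from the structures alone? The forecaster reasoned that breaking two sigma bonds in a single transition state would be demanding, since C3 has to rehybridize on its way to linear carbon monoxide. It reasoned that the silyloxy group on C10 and the methyl on N7 would ease this by feeding the forming imine. For the overall energy, the forecaster argued that the two lost bonds would be repaid only in part by the carbon monoxide triple bond, the relief of the carbonyl pairing and the imine-ketene conjugation. It expected the step to stay uphill on electronic energy.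

What follows is electronic energy at ωB97M-V/def2-TZVP on geometries from B3LYP-D3(BJ)/def2-SVP in the gas phase wherever nothing else is named, with each barrier counted from the reactant at its lowest located minimum.

The calculation finds a 42.6 kcal/mol barrier in electronic energy above the reactant at its lowest located minimum at ωB97M-V/def2-TZVP//B3LYP-D3(BJ)/def2-SVP in the gas phase for the saddle point. On the height of that saddle point, the blind forecast of 38.0 kcal/mol for the barrier in electronic energy above the reactant at its lowest located minimum at ωB97M-V/def2-TZVP//B3LYP-D3(BJ)/def2-SVP in the gas phase lies 4.6 kcal/mol under the calculated value.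

Now the kinds of energy, one at a time. Adding the vibrational zero point brings a 38.9 kcal/mol barrier in electronic energy with zero-point energy above the reactant at its lowest located minimum at ωB97M-V/def2-TZVP//B3LYP-D3(BJ)/def2-SVP in the gas phase. The next kind along gives a 39.8 kcal/mol barrier in enthalpy above the reactant at its lowest located minimum at ωB97M-V/def2-TZVP//B3LYP-D3(BJ)/def2-SVP in the gas phase.

The free energy of activation is the difference in Gibbs free energy between the saddle point and the reactant.

Here that comes to a 36.8 kcal/mol barrier in free energy (harmonic, 1 atm) above the reactant at its lowest located minimum at ωB97M-V/def2-TZVP//B3LYP-D3(BJ)/def2-SVP in the gas phase. Handling the low modes differently gives a 37.7 kcal/mol barrier in free energy (low modes after Grimme, 1 atm) above the reactant at its lowest located minimum at ωB97M-V/def2-TZVP//B3LYP-D3(BJ)/def2-SVP in the gas phase. Changing the standard state gives a 36.8 kcal/mol barrier in free energy (harmonic, 1 M) above the reactant at its lowest located minimum at ωB97M-V/def2-TZVP//B3LYP-D3(BJ)/def2-SVP in the gas phase and a 37.7 kcal/mol barrier in free energy (low modes after Grimme, 1 M) above the reactant at its lowest located minimum at ωB97M-V/def2-TZVP//B3LYP-D3(BJ)/def2-SVP in the gas phase.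

Next, the same structures under other functionals and basis sets. The barrier in electronic energy above the reactant at its lowest located minimum in the gas phase, always with the saddle point and the minima on both sides as optimised at B3LYP-D3(BJ)/def2-SVP, comes to 44.8 kcal/mol at B3LYP-D3(BJ)/def2-SVP, 40.0 kcal/mol at B3LYP-D3(BJ)/def2-TZVP, 42.8 kcal/mol at M06-2X/6-311+G(d,p), 48.8 kcal/mol at PBE0-D3(BJ)/def2-TZVP and 42.6 kcal/mol at ωB97M-V/def2-TZVP. Set against B3LYP-D3(BJ)/def2-SVP, B3LYP-D3(BJ)/def2-TZVP//B3LYP-D3(BJ)/def2-SVP lowers the barrier, counted from the reactant at its lowest located minimum, by 4.8 kcal/mol, both in electronic energy in the gas phase. Set against B3LYP-D3(BJ)/def2-SVP, M06-2X/6-311+G(d,p)//B3LYP-D3(BJ)/def2-SVP lowers the barrier, counted from the reactant at its lowest located minimum, by 2.0 kcal/mol, both in electronic energy in the gas phase. Set against B3LYP-D3(BJ)/def2-SVP, PBE0-D3(BJ)/def2-TZVP//B3LYP-D3(BJ)/def2-SVP raises the barrier, counted from the reactant at its lowest located minimum, by 4.0 kcal/mol, both in electronic energy in the gas phase.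

Last, where the step leads. The path ends at a 28.4 kcal/mol reaction energy in electronic energy between the minima at the two ends of the path at ωB97M-V/def2-TZVP//B3LYP-D3(BJ)/def2-SVP in the gas phase. The same path also shows a 37.1 kcal/mol reaction energy in electronic energy between the minima at the two ends of the path at B3LYP-D3(BJ)/def2-SVP in the gas phase. The two products come out at a 30.5 kcal/mol reaction energy in electronic energy between the separate, relaxed molecules of the two sides at ωB97M-V/def2-TZVP//B3LYP-D3(BJ)/def2-SVP in the gas phase. The blind forecast of 8.0 kcal/mol for the reaction energy in electronic energy between the separate, relaxed molecules of the two sides at ωB97M-V/def2-TZVP//B3LYP-D3(BJ)/def2-SVP in the gas phase lies 22.5 kcal/mol under the calculated value.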